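On seeing `Fc1c(F)c(F)c([N:6]=[N+:8]=[N-:3])c(F)c1F.C1CC1[C:5]#[CH:4]>>Fc1c(F)c(F)c(-[n:6]2[n:8][n:3][cH:4][c:5]2C2CC2)c(F)c1F` the forecaster pictured both new bonds forming in a single transition state. The step drawn here, read from left to right, is a 1,3-dipolar cycloaddition of an azide to an alkyne. Partner A is `[N-:3]=[N+:8]=[N:6]c1c(F)c(F)c(F)c(F)c1F`, which bears N3, N6 and N8, and partner B is `[CH:4]#[C:5]C1CC1`, which bears C4 and C5.

Start with the drawing. The azide chain runs from N6 through N8 to N3, with N6 on the pentafluorophenyl ring and N3 at the open end. N8 carries the formal plus charge and N3 the formal minus. On the alkyne, C5 carries the cyclopropyl group and C4 carries the hydrogen. Two bonds form, N6-C5 and N3-C4. The new ring holds N6, N8, N3, C4 and C5, and it places the fluorinated ring and the cyclopropyl group on neighbouring ring atoms.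

The forecaster reasoned that the fluorinated ring would lower the empty orbital of the azide. It expected the cyclopropyl group to act as a mild donor to the alkyne. The forecaster inferred that the filled orbital of the alkyne would feed the empty orbital of the azide. The forecaster argued that N3 and C4 would carry the largest coefficients in that exchange. That reasoning should make N3-C4 the shorter contact at the transition state. The forecaster also expected N6-C5 to be the longer contact because it brings the fluorinated ring and the cyclopropyl group together. Each contact got its own guessed length from the forecaster.

The forecaster thought the reaction would be slow without a catalyst because the azide would have to bend and the alkyne would have to leave its straight line. It reasoned that the aryl group should help somewhat and that a terminal alkyne should be a reasonable partner. The meeting of the two groups on neighbouring atoms should cost a little. The forecaster concluded with one figure for the barrier. The forecaster judged the transition state to be central because the new bonds would still be long while the reactants would already be clearly bent toward the ring and the reaction would release a great deal of energy.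

Now the calculation. The level is ωB97M-V/def2-TZVP//B3LYP-D3(BJ)/def2-SVP in the gas phase, the energies are given in electronic energy and a barrier is counted from the separated molecules, unless something else is named. The barrier in electronic energy above the separated molecules in the gas phase, always with the saddle point and the minima on both sides as optimised at B3LYP-D3(BJ)/def2-SVP, comes to 10.4 kcal/mol at B3LYP-D3(BJ)/def2-SVP, 16.4 kcal/mol at M06-2X/6-311+G(d,p), 14.6 kcal/mol at M06-2X/6-31G(d), 15.7 kcal/mol at ωB97X-D/6-311+G(d,p) and 16.6 kcal/mol at ωB97M-V/def2-TZVP. The blind forecast of 18.0 kcal/mol for the barrier in electronic energy above the separated molecules at ωB97M-V/def2-TZVP//B3LYP-D3(BJ)/def2-SVP in the gas phase proved 1.4 kcal/mol too high, which counts as a hit. Beyond the barrier comes a -72.2 kcal/mol reaction energy between the separate, relaxed molecules of the two sides, in electronic energy at ωB97M-V/def2-TZVP//B3LYP-D3(BJ)/def2-SVP in the gas phase.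

The climb can be split into the cost of bending each partner and what the bent partners give back. The 19.5 kcal/mol of electronic energy to distort partner A, the 7.5 kcal/mol of electronic energy to distort partner B and the electronic interaction energy of -16.6 kcal/mol between them add up to the barrier of 10.4 kcal/mol in electronic energy above the separated molecules at B3LYP-D3(BJ)/def2-SVP in the gas phase. What does a surrounding medium do to the climb? The barrier, counted from the separated molecules, rises by 1.2 kcal/mol on the way from the gas phase into the SMD (solvation model based on density) continuum model of acetonitrile, at B3LYP-D3(BJ)/def2-SVP, in electronic energy. With the other solvent, the barrier, counted from the separated molecules, moves by 0.3 kcal/mol on the way from the gas phase into the SMD (solvation model based on density) continuum model of toluene, at B3LYP-D3(BJ)/def2-SVP, in electronic energy: the two values count as about the same.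

Next come the orbitals of the separate molecules. Partner A has the HOMO of partner A at -7.0 eV at B3LYP-D3(BJ)/def2-SVP and the LUMO of partner A at -1.8 eV at B3LYP-D3(BJ)/def2-SVP. Partner B has the HOMO of partner B at -6.8 eV at B3LYP-D3(BJ)/def2-SVP and the LUMO of partner B at 0.9 eV at B3LYP-D3(BJ)/def2-SVP. The gap from the HOMO of partner A to the LUMO of partner B at B3LYP-D3(BJ)/def2-SVP, 7.9 eV, is larger than the gap from the HOMO of partner B to the LUMO of partner A at B3LYP-D3(BJ)/def2-SVP, 5.1 eV.

Then the geometry of the saddle point, one contact at a time. The optimised structure has N6-C5 at 2.30 Å at the transition state. The forecast of 2.30 Å for N6-C5 proved exactly right, which counts as a hit. For the second new bond the structure has N3-C4 at 2.08 Å. The forecast of 2.15 Å for N3-C4 proved 0.07 Å too long, which counts as a hit. In the finished ring the path ends with N6-C5 at 1.37 Å at the product end of the path and N3-C4 at 1.36 Å.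

What happens to the electrons on the way up? Charges are IAO charges and bond orders are Wiberg bond orders in the IAO basis, at B3LYP-D3(BJ)/def2-SVP. Between the molecules, partner A has taken up 0.09 e of charge at the transition state, and partner B has given up 0.09 e of charge at the transition state. At the azide end the path starts from -0.25 e on N6 at the reactant end of the path and comes to -0.20 e on N6 at the transition state. At the alkyne end it starts from -0.25 e on C4 at the reactant end of the path and comes to -0.22 e on C4 at the transition state.

How far have the bonds come at the saddle point? The new contacts carry an N6-C5 bond order of 0.22 and an N3-C4 bond order of 0.35. Within the partners the structure keeps an N8-N3 bond order of 2.12 and a C5-C4 bond order of 2.50. N6-C5 has covered 18% of the way to its product bond order, and N3-C4 has covered 26% of the way to its product bond order. The two forming bonds have made 22% of their change in bond order on average. The blind forecast that the transition state would be central does not hold: the saddle point is early.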